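In `NC1OC1[CH2:8][OH:6]>>NC1OC1[CH:8]=[O:6].[H][H]` the reacting atoms sit in a hydroxymethyl group, and that group stands on an epoxide ring whose other carbon carries an amino group. A hydrogen-hydrogen bond forms, a carbon-hydrogen bond breaks, a hydrogen-oxygen bond breaks and a carbon-oxygen single bond becomes a double bond: this pattern the step shares with the other members of its class, steps that start from one molecule, all from two public data sets, all recomputed alike. The class takes in which changing bonds share an atom and leaves out all else in a structure; in size the members go up to 9 non-hydrogen atoms. The starting molecule, `NC1OC1[CH2:8][OH:6]`, is small: its ring has three members, two carbons and one oxygen, and each ring carbon bears one hydrogen. C8 is the side-chain carbon, joined to a ring carbon and to O6, and it carries two hydrogens, H8 and a second one that stays on it. O6 is bonded to C8 and H6. No reacting atom is bonded to the nitrogen or to the ring oxygen. The two hydrogens that react, H8 on carbon and H6 on oxygen, end up bonded to each other. C8-H8 breaks, O6-H6 breaks, and the new bond H6-H8 forms, while C8-O6 rises to a double bond. At the saddle point C8, O6, H6 and H8 form a ring of four atoms. The products are `[H][H]`, a hydrogen molecule, and `NC1OC1[CH:8]=[O:6]`, in which C8 is now an aldehyde carbon with one hydrogen. Both barriers are electronic energies in the gas phase, counted from the minimum at the reactant end of the path, on geometries from B3LYP-D3(BJ)/def2-SVP. This step's barrier is 95.4 kcal/mol at M06-2X/def2-TZVP and 94.1 kcal/mol at ωB97M-V/def2-TZVP: it moves by -1.3 kcal/mol. That move has a median of -1.8 kcal/mol in its class (106 steps computed alike) and runs from -2.7 kcal/mol to -1.4 kcal/mol in eight of ten: this step lies over the upper end of that span. Take the barrier at M06-2X/def2-TZVP of a next step computed alike and add the median of its class; the barrier at ωB97M-V/def2-TZVP should lie within 0.9 kcal/mol of that: the sum lay that near in eight of ten or more of the steps counted. Taken as it is, this step's barrier at M06-2X/def2-TZVP misses the one at ωB97M-V/def2-TZVP by 1.3 kcal/mol; with the median added it reads 93.6 kcal/mol and misses by 0.5 kcal/mol: within the allowance; the allowance is the longer of the span's two sides from the median, so a step beyond the end nearer the median can still lie within the allowance. This step is one of the 106 steps counted.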